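`COC/[N:3]=[C:5](C)/[CH:6]=[C:8](/C)[O:9][C:2](C)=O`

An acetyl group sits on O9 and a methoxymethyl group on N3 in the step `COC/[N:3]=[C:5](C)/[CH:6]=[C:8](/C)[O:9][C:2](C)=O>>COC[N:3](/[C:5](C)=[CH:6]\[C:8](C)=[O:9])[C:2](C)=O`. The step drawn here, read from left to right, is a 1,5-shift of an acyl group from oxygen to nitrogen.

What links the two reacting heteroatoms in the reactant? In `COC/[N:3]=[C:5](C)/[CH:6]=[C:8](/C)[O:9][C:2](C)=O`, N3 is double-bonded to C5, which carries a methyl group and is joined to C6. C6 bears one hydrogen and is double-bonded to C8, and C8 carries a methyl group and O9. The acetyl carbon C2 is bonded to O9, to its methyl group and to its carbonyl oxygen.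

Which bonds change between these atoms? N3-C2 forms and O9-C2 breaks. N3-C5 drops to a single bond, C5-C6 rises to a double bond, C6-C8 drops to a single bond, and C8-O9 rises to a double bond.

What do the reacting atoms carry in the product? In `COC[N:3]([C:2](C)=O)/[C:5](C)=[CH:6]\[C:8](C)=[O:9]`, N3 is an amide nitrogen, bonded to three carbons: C2, C5 and the methylene carbon of the methoxymethyl group. O9 is the oxygen of a ketone at C8.

Every barrier here is an electronic energy at B3LYP-D3(BJ)/def2-SVP; every barrier is taken from the reactant at its lowest located minimum; no structure was relaxed in a solvent model: each such model acts on the gas-phase geometries as they are. From the gas phase to a conductor-like polarizable continuum model of acetonitrile this step's barrier goes from 4.6 kcal/mol to 3.0 kcal/mol: the change of medium shifts the barrier by -1.6 kcal/mol. In the class as counted, 155 steps, eight of ten shifts lie from -2.9 kcal/mol to -0.5 kcal/mol, around a median of -1.8 kcal/mol; this step belongs to those counted and lies within that span. If a further step of this class is in question, to get the barrier in the conductor-like model of acetonitrile, take 1.8 kcal/mol off the one in the gas phase, plus or minus 1.3 kcal/mol, the farthest that the span runs from its median; the margin is as wide as the shift scatters in the class and says nothing of a model's accuracy; more than half of the median shift is margin here (1.3 kcal/mol of 1.8 kcal/mol): the direction carries to a further step, the size much less so. For the step at hand, 4.6 kcal/mol less 1.8 kcal/mol gives 2.8 kcal/mol; the barrier computed in the conductor-like model of acetonitrile is 3.0 kcal/mol, so that 0.2 kcal/mol lies between the two, inside the margin; the barrier in the gas phase, left as it is, lies 1.6 kcal/mol from the value computed in the conductor-like model of acetonitrile.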